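What could the forecaster see before any calculation? It saw the structures and the bonds that change, in this step: `C[C@@H]1[C@@H]([N+](=O)[O-])[C@@H:1]2[N:7]=[N:9][C@@:8]1(C)[N:4]=[N:6]2>>C[C@@H]1[C@@H]([N+](=O)[O-])[CH:1]=[N:7][N:9]=[C:8]1C.[N:6]#[N:4]`. It could see no energy, no distance at the saddle point and no bond order. So what can be read off the drawing alone? C1 and C8 are the two bridgeheads of a cage, and three bridges join them. One bridge runs through N7 and N9, a second through N4 and N6, and the third through two carbons, one bearing the nitro group and the other a methyl group. C8 carries a methyl group of its own, while C1 carries a hydrogen. C8-N4 and N6-C1 break, and N4 and N6 leave as `[N:6]#[N:4]`. N4-N6 rises to a triple bond. In the ring that remains, `C[C:8]1=[N:9][N:7]=[CH:1][C@H]([N+](=O)[O-])[C@H]1C`, C8-N9 and C1-N7 each rise to a double bond, and N7-N9 drops to a single bond. The step drawn here, read from left to right, is a retro-Diels-Alder loss of dinitrogen from the bicyclic adduct of an azine and an alkene.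

Three things remain open: the height of the barrier, the lengths of the two breaking bonds at the saddle point, and where on the path that saddle point lies. The forecaster reasoned that the nitrogen triple bond, the opened cage and the conjugated ring should make the step strongly exergonic. The forecaster concluded that the transition state should be early and guessed a figure for the barrier from there. The forecaster argued that the methyl group on C8 should support partial radical or cationic character there better than the hydrogen on C1 would. It expected C8-N4 to stretch further than N6-C1 at the transition state and guessed a length for each bond.

Is there one saddle point for both breaking bonds, or must the search go on? The optimised transition state has a single imaginary frequency of 521i cm-1. How is that motion shared out? C8-N4 makes up 46% of the stretching of the two breaking bonds in the imaginary mode, and N6-C1 makes up 54% of the stretching of the two breaking bonds in the imaginary mode. Do the two bonds belong to a single event? Along the path the bonds change in one stage, and along the path N6-C1 and C8-N4 change together.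

How high is the climb to that structure? The terms of the count come in here: unless something else is named, an energy here is a free energy (low modes after Grimme, 1 atm) at ωB97M-V/def2-TZVP on geometries from B3LYP-D3(BJ)/def2-SVP in the gas phase, and a barrier is counted from the minimum at the reactant end of the path. With those terms the calculation arrives at a barrier in free energy (low modes after Grimme, 1 atm) above the minimum at the reactant end of the path at ωB97M-V/def2-TZVP//B3LYP-D3(BJ)/def2-SVP in the gas phase that comes to 9.5 kcal/mol. The blind forecast of 13.0 kcal/mol for the barrier in free energy (low modes after Grimme, 1 atm) above the minimum at the reactant end of the path at ωB97M-V/def2-TZVP//B3LYP-D3(BJ)/def2-SVP in the gas phase came out 3.5 kcal/mol too high. And where does the path end? It closes with a reaction energy of -45.1 kcal/mol in free energy (low modes after Grimme, 1 atm) between the minima at the two ends of the path at ωB97M-V/def2-TZVP//B3LYP-D3(BJ)/def2-SVP in the gas phase.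

Now the bonds, taken one at a time. What happens to C8-N4 on the way up? The path takes this bond from a C8-N4 distance of 1.49 Å at the reactant end of the path to a C8-N4 distance of 1.80 Å at the transition state. The forecast of 2.05 Å for C8-N4 came out 0.25 Å too long. And its partner at the other bridgehead? The calculation starts from an N6-C1 distance of 1.48 Å at the reactant end of the path and arrives at an N6-C1 distance of 1.81 Å at the transition state. The forecast of 1.90 Å for N6-C1 came out 0.09 Å too long, which counts as a hit. Can the two be told apart at the saddle point? C8-N4 at the transition state, 1.80 Å, and N6-C1, 1.81 Å, are about the same.

Length alone leaves open how much of each bond is gone. What measure answers that? Charges are IAO charges and bond orders are Wiberg bond orders in the IAO basis, at B3LYP-D3(BJ)/def2-SVP. By that measure, the bond order of C8-N4 at the transition state, 0.56, and that of N6-C1, 0.57, are about the same. The calculation assigns the step a synchronicity of 1.00 at the transition state, and at the transition state, C8-N4 and N6-C1 are about equally far along. What of the bonds in the ring that stays? The saddle point shows a C8-N9 bond order of 1.24 at the transition state, a C1-N7 bond order of 1.27 and an N7-N9 bond order of 1.55. The departing nitrogen pair has an N4-N6 bond order of 2.34.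

One question remains, the place of the saddle point on the path. On average the two breaking bonds stand at 41% of their change in bond order. As for where that puts it, the blind forecast that the transition state would be early does not hold: the saddle point is central.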